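Before anything is claimed about this addition, what exactly is on the page? The alkene is `COC[C:8]1=[CH:5]CCC1`, a five-membered carbocycle with one double bond, between C5 and C8. The two ends of that double bond differ: C8 carries the methoxymethyl group and has no hydrogen, while C5 carries one hydrogen. Its partner is `[N-:6]=[N+:2]=[O:1]`, a chain of three atoms with O1 at one end, N6 at the other and N2 between them, the positive formal charge on N2 and the negative one on N6.

Each end of the chain has to bond to one alkene carbon, and two pairings exist. The first is drawn as `[N-:6]=[N+:2]=[O:1].COC[C:8]1=[CH:5]CCC1>>COC[C@:8]12CCC[C@H:5]1[O:1][N:2]=[N:6]2`. On the methoxymethyl-bearing carbon at nitrogen path, O1-C5 and N6-C8 form. The second is drawn as `[N-:6]=[N+:2]=[O:1].COC[C:8]1=[CH:5]CCC1>>COC[C@@:8]12CCC[C@@H:5]1[N:6]=[N:2][O:1]2`. On the methoxymethyl-bearing carbon at oxygen path, O1-C8 and N6-C5 form. Either way, C5-C8 drops to a single bond, O1-N2 drops to a single bond, and a new five-membered ring of C5, C8, O1, N2 and N6 stands fused to the carbocycle. The two products are different compounds, and the drawing alone says nothing about the energy of either route.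

One term needs fixing before the questions are put: by bond order is meant the Wiberg bond order in the IAO basis, at B3LYP-D3(BJ)/def2-SVP. How far has each new bond come at its transition state? How high is each barrier? Can the two paths be told apart at all?

Begin with the geometry. In both transition states the reacting atoms form a ring of five atoms. The pairing that puts nitrogen on C8 shows lengths of 2.12 Å for O1-C5 and 2.04 Å for N6-C8 at the transition state of the methoxymethyl-bearing carbon at nitrogen path. How much bond do those lengths stand for? In that structure, O1-C5 stands at 34% of its change in bond order, and N6-C8 stands at 42% of its change in bond order.

The same two questions go to the other pairing, which shows lengths of 2.14 Å for O1-C8 and 2.03 Å for N6-C5 at the transition state of the methoxymethyl-bearing carbon at oxygen path. In the optimised structure, O1-C8 stands at 32% of its change in bond order, and N6-C5 stands at 43% of its change in bond order.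

Where along the way do these saddle points stand? The transition state is early in both paths.

Geometry alone gives no height, and the energies need a stated convention: unless the sentence names something else, read every energy as electronic energy at ωB97M-V/def2-TZVP on geometries from B3LYP-D3(BJ)/def2-SVP in the gas phase and every barrier as measured from the separated molecules. Both paths start from the same two molecules. Set next to each other in the calculation, the barrier in electronic energy above the separated molecules at ωB97M-V/def2-TZVP//B3LYP-D3(BJ)/def2-SVP in the gas phase on the methoxymethyl-bearing carbon at nitrogen path, 26.3 kcal/mol, and that on the methoxymethyl-bearing carbon at oxygen path, 26.2 kcal/mol, are about the same.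

How large is the gap between them? The barrier in electronic energy above the separated molecules at ωB97M-V/def2-TZVP//B3LYP-D3(BJ)/def2-SVP in the gas phase of the methoxymethyl-bearing carbon at oxygen path and that of the methoxymethyl-bearing carbon at nitrogen path lie 0.1 kcal/mol apart, which counts as about the same.

Can a verdict be given on that number? The methoxymethyl-bearing carbon at oxygen path and the methoxymethyl-bearing carbon at nitrogen path lie too close to name a winner.

What do the two products show? The reaction energy in electronic energy between the separate, relaxed molecules of the two sides at ωB97M-V/def2-TZVP//B3LYP-D3(BJ)/def2-SVP in the gas phase on the methoxymethyl-bearing carbon at nitrogen path, -17.9 kcal/mol, and that on the methoxymethyl-bearing carbon at oxygen path, -18.6 kcal/mol, are about the same.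

Do the barriers have a second reading? The barrier in electronic energy above the separated molecules at B3LYP-D3(BJ)/def2-SVP in the gas phase on the methoxymethyl-bearing carbon at nitrogen path, 20.6 kcal/mol, and that on the methoxymethyl-bearing carbon at oxygen path, 20.4 kcal/mol, are about the same.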